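Question: what does the barrier of the step below come to, and how does that number depend on where the count starts, on the level of theory and on the medium?

In `C[Se@:3](=[O:1])[C:9](C)(CC(F)(F)F)[CH3:2]>>C[Se:3][OH:1].C[C:9](CC(F)(F)F)=[CH2:2]`, selenium Se3 carries a methyl group, the oxygen O1 and the carbon C9. C9 bears selenium, a methyl group, a trifluoroethyl group and the methyl carbon C2, and H2 is one of the hydrogens on C2. Comparing the two sides, H2-O1 forms, H2-C2 breaks and C9-Se3 breaks, while C2-C9 rises to a double bond and Se3-O1 drops to a single bond. The reacting atoms O1, Se3, C9, C2 and H2 form a ring of five atoms at the transition state.

The step drawn here, read from left to right, is a selenoxide syn elimination.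

From these structures the forecaster reasoned that the bond from selenium to C9 should be weak and break readily. The alkene forming at C9 would be well stabilized by its alkyl groups. The trifluoromethyl group was expected to have only a small effect on the barrier, perhaps a slight increase. The forecaster expected the reaction energy to be favourable, with the new carbon-carbon pi bond paying for the weak carbon-selenium bond.

For the count itself, energies are given in electronic energy at ωB97M-V/def2-TZVP//B3LYP-D3(BJ)/def2-SVP in the gas phase and a barrier is counted from the reactant at its lowest located minimum, unless something else is named. The calculation finds a barrier that comes to 26.1 kcal/mol in electronic energy above the reactant at its lowest located minimum at ωB97M-V/def2-TZVP//B3LYP-D3(BJ)/def2-SVP in the gas phase. The blind forecast of 21.0 kcal/mol for the barrier in electronic energy above the reactant at its lowest located minimum at ωB97M-V/def2-TZVP//B3LYP-D3(BJ)/def2-SVP in the gas phase turned out 5.1 kcal/mol too low.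

The path itself begins at a minimum of its own at the reactant end, and that minimum is a second starting point. From there, the same saddle point has a barrier that comes to 23.1 kcal/mol in electronic energy above the minimum at the reactant end of the path at ωB97M-V/def2-TZVP//B3LYP-D3(BJ)/def2-SVP in the gas phase.

The level of theory is the next thing to vary, with the structures kept as they are. The barrier in electronic energy above the reactant at its lowest located minimum in the gas phase, always with the saddle point and the minima on both sides as optimised at B3LYP-D3(BJ)/def2-SVP, comes to 17.9 kcal/mol at B3LYP-D3(BJ)/def2-SVP, 20.1 kcal/mol at B3LYP/6-31G(d), 25.4 kcal/mol at M06-2X/def2-TZVP and 26.1 kcal/mol at ωB97M-V/def2-TZVP. Two of these values can also be read as shifts from the level of the geometries. Set against B3LYP-D3(BJ)/def2-SVP, B3LYP/6-31G(d)//B3LYP-D3(BJ)/def2-SVP raises the barrier, counted from the reactant at its lowest located minimum, by 2.2 kcal/mol; both barriers are in electronic energy in the gas phase. In the same way, set against B3LYP-D3(BJ)/def2-SVP, M06-2X/def2-TZVP//B3LYP-D3(BJ)/def2-SVP raises the barrier, counted from the reactant at its lowest located minimum, by 7.5 kcal/mol; both barriers are in electronic energy in the gas phase.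

The medium is the last thing to vary, and each of two solvents comes with two continuum models. In the first solvent, at B3LYP-D3(BJ)/def2-SVP, in electronic energy, a conductor-like polarizable continuum model of acetonitrile in place of the gas phase raises the barrier, counted from the reactant at its lowest located minimum, by 1.4 kcal/mol. With its second model, at B3LYP-D3(BJ)/def2-SVP, in electronic energy, the SMD (solvation model based on density) continuum model of acetonitrile in place of the gas phase raises the barrier, counted from the reactant at its lowest located minimum, by 1.1 kcal/mol. In the other solvent, at B3LYP-D3(BJ)/def2-SVP, in electronic energy, a conductor-like polarizable continuum model of toluene in place of the gas phase moves the barrier, counted from the reactant at its lowest located minimum, by 0.8 kcal/mol: the two values count as about the same. With the second model of that solvent, at B3LYP-D3(BJ)/def2-SVP, in electronic energy, the SMD (solvation model based on density) continuum model of toluene in place of the gas phase moves the barrier, counted from the reactant at its lowest located minimum, by 0.5 kcal/mol: the two values count as about the same.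

What remains is where the step leads. The path has a -8.0 kcal/mol reaction energy in electronic energy between the minima at the two ends of the path at ωB97M-V/def2-TZVP//B3LYP-D3(BJ)/def2-SVP in the gas phase. The calculation also has a -8.8 kcal/mol reaction energy in electronic energy between the minima at the two ends of the path at B3LYP-D3(BJ)/def2-SVP in the gas phase. The separated products show a 0.5 kcal/mol reaction energy in electronic energy between the separate, relaxed molecules of the two sides at ωB97M-V/def2-TZVP//B3LYP-D3(BJ)/def2-SVP in the gas phase. The blind forecast of -6.0 kcal/mol for the reaction energy in electronic energy between the separate, relaxed molecules of the two sides at ωB97M-V/def2-TZVP//B3LYP-D3(BJ)/def2-SVP in the gas phase turned out 6.5 kcal/mol too low.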